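I start where the forecaster started, with only the drawings. The forecaster saw a diene meeting an aldehyde carbonyl and expected a six-membered ring with one oxygen to close in a single event. The forecaster reasoned that the two new bonds differ in nature. It thought the carbon-carbon bond would be the real bond-making event, and it expected the carbon-oxygen bond to trail with a long distance at the saddle point. The forecaster argued that oxygen should be a poor partner for a neutral diene until the carbon-carbon bond has moved on. The forecaster judged the aldehyde to be unactivated, and it thought the cyclopropyl group would give mild donation that should not help. With a plain hydrocarbon diene and no acid, the forecaster concluded that the climb should exceed that of an all-carbon addition with an activated partner. Weighing one advanced bond against one that would trail, the forecaster pictured a transition state in the middle of the path.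

Now I go through it myself. Names come at the start: partner A is `[CH2:1]=[CH:7][C:9](=[CH2:6])C`, which bears C1, C6, C7 and C9, and partner B is `[O:5]=[CH:8]C1CC1`, which bears O5 and C8. I read the drawings. C1 and C6 are the two ends of the diene. C1-C8 forms. C6-O5 forms. C7-C9 rises to a double bond. C1-C7 drops to a single bond, and C9-C6 drops to a single bond. C8-O5 drops to a single bond. The reacting atoms make a ring of six at the exo saddle point. On the course of the path, the path runs in one stage.

I take geometry before any energy. I ask about the carbon-carbon contact. The optimised saddle point has a C1-C8 distance of 2.09 Å at the transition state. On this length, the forecast of 2.05 Å for C1-C8 is 0.04 Å shorter than the calculated value and counts as a hit. Next I look at the contact to oxygen. Here the structure shows a C6-O5 distance of 2.00 Å. The forecast of 2.50 Å for C6-O5 is 0.50 Å longer than the calculated value.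

How far have the bonds come? I need a definition: by bond order is meant the Wiberg bond order in the IAO basis, by charge the IAO charge, at B3LYP-D3(BJ)/def2-SVP. With that fixed, C1-C8 stands at 45% of its change in bond order at the transition state, and C6-O5 stands at 38% of its change in bond order. Over both, the two forming bonds have made 42% of their change in bond order on average. That brings me to the place of the saddle point on the path: the blind forecast that the transition state would be central holds: the saddle point is central.

Where does the cost sit? I need a convention for energies: unless something else is named, an energy here is an electronic energy at M06-2X/def2-TZVP on geometries from B3LYP-D3(BJ)/def2-SVP in the gas phase, and a barrier is counted from the separated molecules. I split the climb into bending and binding. For the bending, the electronic distortion energy of partner B at B3LYP-D3(BJ)/def2-SVP in the gas phase, 15.4 kcal/mol, is smaller than that of partner A, 28.2 kcal/mol. Against this stands an electronic interaction energy of -17.2 kcal/mol between the two distorted partners at the transition state at B3LYP-D3(BJ)/def2-SVP in the gas phase.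

Now the height itself. I commit to one value. The calculation finds a barrier of 31.8 kcal/mol in electronic energy above the separated molecules at M06-2X/def2-TZVP//B3LYP-D3(BJ)/def2-SVP in the gas phase. As for the height, the blind forecast of 27.0 kcal/mol for the barrier in electronic energy above the separated molecules at M06-2X/def2-TZVP//B3LYP-D3(BJ)/def2-SVP in the gas phase lies 4.8 kcal/mol under the calculated value.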